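The bonds to be made in `CCC(=O)[N-:6][N+:1](C)=[CH2:9].C[C:4]#[C:3]CO>>CCC(=O)[N:6]1[N:1](C)[CH2:9][C:3](CO)=[C:4]1C` are C9-C3 and N6-C4. As drawn, from left to right, this step is a 1,3-dipolar cycloaddition of an azomethine imine to an alkyne. The azomethine imine is a chain of three atoms, N6, N1 and C9. N6 carries the formal negative charge and a propanoyl group. N1 carries the formal positive charge and a methyl group, and a double bond joins it to C9, a methylene end. The alkyne has a triple bond between C3 and C4; C4 bears a methyl group, and C3 bears a hydroxymethyl group. Nothing is drawn as broken outright: C9-N1 drops to a single bond, and C3-C4 drops to a double bond. The product has a new five-membered ring, made up of N6, N1, C9, C3 and C4, and it carries no formal charge. In that ring C9 is a methylene group between N1 and C3, C3 bears the hydroxymethyl group and C9, and C4 bears the methyl group and N6, with the ring's double bond between C3 and C4. Both barriers start from the separated molecules; B3LYP-D3(BJ)/def2-SVP is the level of geometries, harmonic frequencies and energies alike; the gases are ideal, 1 atm each, 298.15 K; in this class two molecules meet at the saddle point. To the electronic barrier are added the changes in zero-point energy and thermal enthalpy and the entropy term, which is minus the temperature times the change in entropy. This step's barrier goes from 9.1 kcal/mol in electronic energy to 24.9 kcal/mol in free energy: by +15.8 kcal/mol. By itself the entropy term is +15.0 kcal/mol: two molecules that moved freely are one unit at the saddle point, and that motion is now vibration. Over 392 counted steps of the class: a median correction of +13.9 kcal/mol, +12.7 kcal/mol to +15.4 kcal/mol for four in five; this step's correction lies over that range. Add 13.9 kcal/mol to a further step's electronic barrier to estimate its barrier in free energy; of the class's counted steps at least four in five lay within the margin, 1.5 kcal/mol. Checked on this step itself: 23.0 kcal/mol from the rule, 24.9 kcal/mol from the calculation, a distance of 1.9 kcal/mol, outside the margin.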